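`C[C:5](C)=[O+:6][O-:4].CC[OH:1]`

Two methyl groups sit on C5 of `C[C:5](C)=[O+:6][O-:4]`, where C5 is doubly bonded to O6 and O6 carries O4. An ethyl group and H1 sit on O1 of `CCO`, which is ethanol.

Drawn with its labels, the step is `C[C:5](C)=[O+:6][O-:4].CC[OH:1]>>CC[O:1][C:5](C)(C)[O:6][OH:4]`.

As drawn, from left to right, this step is an addition of the O-H bond of a single water or alcohol molecule across a carbonyl oxide, computed in the gas phase.

What stands on each side? On the left are two molecules: ethanol and the carbonyl oxide, which has a formal positive charge on O6 and a formal negative charge on O4. On the right is one molecule, `CC[O:1][C:5](C)(C)[O:6][OH:4]`, with no formal charges. Its C5 carries two methyl groups, the ethoxy oxygen O1 and O6, and O4 bears the former H1 as the end of a hydroperoxide unit.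

Which bonds differ between the two sides? Two bonds are new on the product side: C5-O1, which joins the carbon of the carbonyl oxide to the ethanol oxygen, and O4-H1. O1-H1 is gone, as H1 passes from O1 to O4. C5-O6 drops to a single bond.

The energies are electronic, in the gas phase; reaction energies are differences between the separate, relaxed molecules of the two sides; only the level of the energy changes: the geometries are those of B3LYP-D3(BJ)/def2-SVP.

This step's reaction energy reads -43.3 kcal/mol at B3LYP-D3(BJ)/def2-SVP and -36.0 kcal/mol at B3LYP-D3(BJ)/def2-TZVP; the shift is +7.3 kcal/mol.

Over 95 counted steps of this class, the shift has a median of +8.8 kcal/mol, eight of ten from +6.6 kcal/mol to +10.3 kcal/mol; this step is among those counted and lies inside that span.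

On a further step of the class, the estimate of the reaction energy at B3LYP-D3(BJ)/def2-TZVP is the value at B3LYP-D3(BJ)/def2-SVP plus 8.8 kcal/mol, with a margin of 2.2 kcal/mol (how far the span above reaches from its median); it is the shift's spread that the margin measures: how near either level comes to the true value is another matter.

For this step the rule yields -43.3 kcal/mol plus 8.8 kcal/mol, that is -34.5 kcal/mol, where B3LYP-D3(BJ)/def2-TZVP gives -36.0 kcal/mol, a gap of 1.5 kcal/mol, inside the margin.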